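As drawn in `CC(C)c1ccc(/[N:6]=[CH:1]/[C:9](C)=[N+:3]=[N-:8])cc1>>CC(C)c1ccc(-[n:6]2[cH:1][c:9](C)[n:3][n:8]2)cc1`, the atoms of the open chain bear a benzene ring on N6, a hydrogen on C1 and a methyl group on C9, and the benzene ring holds an isopropyl group para to N6.

The step drawn here, read from left to right, is a ring closure of an alpha-diazoimine to a 1,2,3-triazole.

The reactant is a single open-chain molecule, uncharged overall, in which an imine and a diazo group stand on neighbouring carbons. N6 is the imine nitrogen, joined to the benzene ring by a single bond and to C1 by a double bond. C1 is the imine carbon, and a single bond links it to C9. C9 is the diazo carbon, double-bonded to N3. N3 carries a formal positive charge. N8, the terminal nitrogen, carries a formal negative charge and has N3 as its one neighbour. N6 and N8 are the two ends of a chain of five atoms, with C1, C9 and N3 between them.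

One new bond appears in the drawing: N6-N8 forms and joins the imine nitrogen to the terminal nitrogen. It closes a five-membered ring of three nitrogens and two carbons, the triazole of the product. In the alternating-bond drawing of that ring, N6-C1 and C9-N3 drop to single bonds and C1-C9 gains double-bond character. The formal charges on N3 and N8 are gone. In the ring, N6 bears the benzene ring, C1 a hydrogen and C9 the methyl group, while N3 and N8 bear no substituent.

In this class one molecule passes through the saddle point; its barriers here are measured from the minimum at the reactant end of the path, at B3LYP-D3(BJ)/def2-SVP, on that level's own geometries and harmonic frequencies, the gas ideal at 1 atm, 298.15 K.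

Three terms lead from the electronic barrier to the free energy of activation: zero-point energy, thermal enthalpy, and minus the temperature times the entropy, each as a change.

For this step the calculation gives 6.6 kcal/mol in electronic energy and 7.6 kcal/mol in free energy: its correction is +1.0 kcal/mol.

Taken alone the entropy term amounts to +1.9 kcal/mol; with one molecule, translation is kept and rotation nearly so, and what changes is vibration.

+0.8 kcal/mol is the median correction over 38 of the class's steps, and +0.2 kcal/mol to +1.1 kcal/mol holds four in five of them; the step told here lies inside that range.

Adding 0.8 kcal/mol to the electronic barrier of each of these steps gave the one in free energy to within 0.6 kcal/mol in at least four cases in five: the margin to keep.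

Applied here the rule yields 7.4 kcal/mol, the calculation 7.6 kcal/mol; that leaves 0.2 kcal/mol, which is inside the margin.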